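Right, let us take this one slowly. Here is the reaction as drawn: `C[C:6]1=[N+:5]([O-:8])CCC1.CO[C:9](C)=[CH2:2]>>CO[C@:9]1(C)[O:8][N:5]2CCC[C@:6]2(C)[CH2:2]1`. Start with the bonds. C6-C2 forms, and O8-C9 forms. Those are the two new bonds, and nothing has to break outright. C6-N5 drops to a single bond, and C2-C9 drops to a single bond. What do the structures tell you about the partners? The left-hand molecule is a five-membered ring with a positive charge on N5 and a negative charge on O8, and C6 carries a methyl group. In the alkene, C2 is a methylene end, while C9 carries a methoxy group and a methyl group. The product is neutral and has two five-membered rings sharing one bond.

The step drawn here, read from left to right, is a 1,3-dipolar cycloaddition of a nitrone to an alkene.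

The saddle point in the calculation has the exo shape. So how high is it? And is its height one number, or does it depend on the kind of energy you quote?

You need a convention before you can answer: unless something else is named, an energy here is an electronic energy at ωB97M-V/def2-TZVP on geometries from B3LYP-D3(BJ)/def2-SVP in the gas phase and a barrier is counted from the separated molecules. On that footing, the calculation finds a barrier of 15.7 kcal/mol in electronic energy above the separated molecules at ωB97M-V/def2-TZVP//B3LYP-D3(BJ)/def2-SVP in the gas phase.

Now walk through the kinds of energy, one at a time. What does zero-point energy do? You arrive at a barrier of 17.1 kcal/mol in electronic energy with zero-point energy above the separated molecules at ωB97M-V/def2-TZVP//B3LYP-D3(BJ)/def2-SVP in the gas phase. As a shift, at B3LYP-D3(BJ)/def2-SVP in the gas phase, electronic energy with zero-point energy in place of electronic energy raises the barrier, counted from the separated molecules, by 1.4 kcal/mol.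

Enthalpy is next, and there you read a barrier of 16.3 kcal/mol in enthalpy above the separated molecules at ωB97M-V/def2-TZVP//B3LYP-D3(BJ)/def2-SVP in the gas phase. Seen as a shift, at B3LYP-D3(BJ)/def2-SVP in the gas phase, enthalpy in place of electronic energy moves the barrier, counted from the separated molecules, by 0.6 kcal/mol: the two values count as about the same.

And free energy? Here you meet a barrier of 31.0 kcal/mol in free energy (harmonic, 1 atm) above the separated molecules at ωB97M-V/def2-TZVP//B3LYP-D3(BJ)/def2-SVP in the gas phase. Written as a shift, at B3LYP-D3(BJ)/def2-SVP in the gas phase, free energy (harmonic, 1 atm) in place of electronic energy raises the barrier, counted from the separated molecules, by 15.3 kcal/mol.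

What about the treatment of the low modes? Take them after Grimme and you have a barrier of 31.2 kcal/mol in free energy (low modes after Grimme, 1 atm) above the separated molecules at ωB97M-V/def2-TZVP//B3LYP-D3(BJ)/def2-SVP in the gas phase.

One choice remains, the standard state. The standard state of a free energy for dissolved molecules is the reference concentration, the one at which each species is counted. With that reference, the harmonic treatment gives a barrier of 29.1 kcal/mol in free energy (harmonic, 1 M) above the separated molecules at ωB97M-V/def2-TZVP//B3LYP-D3(BJ)/def2-SVP in the gas phase. The low-mode treatment gives a barrier of 29.3 kcal/mol in free energy (low modes after Grimme, 1 M) above the separated molecules at ωB97M-V/def2-TZVP//B3LYP-D3(BJ)/def2-SVP in the gas phase.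

Where does the step lead? The path ends with a -26.9 kcal/mol reaction energy in electronic energy between the minima at the two ends of the path at ωB97M-V/def2-TZVP//B3LYP-D3(BJ)/def2-SVP in the gas phase. The step also shows a -18.7 kcal/mol reaction energy in electronic energy between the minima at the two ends of the path at B3LYP-D3(BJ)/def2-SVP in the gas phase. Endo and exo go by the alkene's methyl group here, and not by its ether group.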